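`CN1[CH2:4][C:6](c2ccc([N+](=O)[O-])cc2)=[C:3](C)[CH2:7]1`

What exactly changes in this series? One position only: the group on C6. Eleven groups are tried there: 4-nitrophenyl, 4-fluorophenyl, 4-cyanophenyl, 3-nitrophenyl, 4-bromophenyl, 3-fluorophenyl, 2-chlorophenyl, 3,5-difluorophenyl, 3-chlorophenyl, 4-chlorophenyl and 2-fluorophenyl. Everything else stays the same from member to member. The reactant ring has five atoms, one of them a nitrogen that bears a methyl group.

What does the reaction do to that ring? The 4-nitrophenyl member serves as the example: `CN1[CH2:4][C:6](c2ccc([N+](=O)[O-])cc2)=[C:3](C)[CH2:7]1>>Cn1[cH:4][c:6](-c2ccc([N+](=O)[O-])cc2)[c:3](C)[cH:7]1.[H][H]`. Its reactant `C[C:3]1=[C:6](c2ccc([N+](=O)[O-])cc2)[CH2:4]N(C)[CH2:7]1` gives the product `C[c:3]1[cH:7]n(C)[cH:4][c:6]1-c1ccc([N+](=O)[O-])cc1` and `[H][H]`. Two carbon-hydrogen bonds have to go: H4-C4 breaks and C7-H7 breaks. One bond forms between the two departing hydrogens, H4-H7. Within the ring, C6-C3, drawn double in the reactant, drops to a single bond, while C4-C6 and C3-C7 gain double-bond character. All eleven members share these changes.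

Where does the varied group stand relative to all this? C6 is bonded to C4, one of the two carbons that give up a hydrogen, and to C3, which carries a methyl group and is bonded to C7, the other such carbon. C4 and C7 both sit next to the nitrogen. C6 holds no hydrogen of its own, so the varied group hangs on a ring carbon with nothing to give up.

The members also differ in where the phenyl ring carries its substituent. Five have it on the carbon opposite the attachment carbon: 4-nitrophenyl, 4-fluorophenyl, 4-cyanophenyl, 4-bromophenyl and 4-chlorophenyl. Four have it on a carbon flanking that opposite position: 3-nitrophenyl, 3-fluorophenyl, 3-chlorophenyl and 3,5-difluorophenyl, which carries two fluorine atoms. Two have it directly beside the attachment carbon: 2-chlorophenyl and 2-fluorophenyl.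

How high is the climb in each member? A number needs a convention first. Unless something else is named, an energy here is an electronic energy at ωB97M-V/def2-TZVP on geometries from B3LYP-D3(BJ)/def2-SVP in the gas phase, and a barrier is counted from the reactant at its lowest located minimum. In rising order of the barrier in electronic energy above the reactant at its lowest located minimum at ωB97M-V/def2-TZVP//B3LYP-D3(BJ)/def2-SVP in the gas phase: the 4-cyanophenyl member, 47.9 kcal/mol, and the 4-nitrophenyl member, 47.9 kcal/mol, and the 3,5-difluorophenyl member, 48.0 kcal/mol, and the 3-nitrophenyl member, 48.0 kcal/mol, and the 3-chlorophenyl member, 48.1 kcal/mol, and the 3-fluorophenyl member, 48.1 kcal/mol, and the 4-bromophenyl member, 48.1 kcal/mol, and the 4-chlorophenyl member, 48.1 kcal/mol, and the 4-fluorophenyl member, 48.2 kcal/mol, and the 2-fluorophenyl member, 48.5 kcal/mol, and the 2-chlorophenyl member, 48.8 kcal/mol, about the same. That order needs a scale beside it, and the spread amounts to a range of 0.9 kcal/mol between the lowest and the highest value of the barrier in electronic energy above the reactant at its lowest located minimum at ωB97M-V/def2-TZVP//B3LYP-D3(BJ)/def2-SVP in the gas phase in the series.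

Which other quantity changes from member to member along with the barrier? Take one quantity at a time, beginning with the reaction energy. In rising order of the reaction energy in electronic energy between the separate, relaxed molecules of the two sides at ωB97M-V/def2-TZVP//B3LYP-D3(BJ)/def2-SVP in the gas phase: the 4-nitrophenyl member, 7.2 kcal/mol, and the 4-cyanophenyl member, 7.4 kcal/mol, and the 3-nitrophenyl member, 7.5 kcal/mol, and the 3,5-difluorophenyl member, 7.6 kcal/mol, and the 4-bromophenyl member, 7.8 kcal/mol, and the 3-chlorophenyl member, 7.9 kcal/mol, and the 3-fluorophenyl member, 7.9 kcal/mol, and the 4-chlorophenyl member, 7.9 kcal/mol, and the 2-chlorophenyl member, 8.0 kcal/mol, and the 4-fluorophenyl member, 8.1 kcal/mol, and the 2-fluorophenyl member, 8.2 kcal/mol, about the same.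

What about the saddle point itself: where along the path does it stand, and how far have the bonds come? The terms need fixing before any answer. Charges are IAO charges and bond orders are Wiberg bond orders in the IAO basis, at B3LYP-D3(BJ)/def2-SVP. The transition state is central in all eleven members. A check on the bonds can take members from each place on the phenyl ring. On average the three forming and breaking bonds stand at 45% of their change in bond order at the transition state of the 4-nitrophenyl member, and on average the three forming and breaking bonds stand at 45% of their change in bond order at the transition state of the 3-nitrophenyl member. For the pair with the substituent beside the attachment carbon, on average the three forming and breaking bonds stand at 46% of their change in bond order at the transition state of the 2-chlorophenyl member, and on average the three forming and breaking bonds stand at 46% of their change in bond order at the transition state of the 2-fluorophenyl member.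

Do the two carbon-hydrogen bonds keep pace with each other? At the transition state of the 2-chlorophenyl member, C7-H7 and H4-C4 are about equally far along, and at the transition state of the 4-nitrophenyl member, C7-H7 and H4-C4 are about equally far along. How evenly do the bonds change overall? The calculation assigns a synchronicity of 0.94 at the transition state of the 4-nitrophenyl member and a synchronicity of 0.94 at the transition state of the 2-chlorophenyl member. And how long is H4-C4 at the saddle point? The optimised structures have H4-C4 measuring 1.49 Å at the transition state of the 4-nitrophenyl member and H4-C4 measuring 1.50 Å at the transition state of the 4-chlorophenyl member.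

One atom remains to be asked about, the one that bears the group. What charge does C6 carry in the reactant? Among the five members with the substituent opposite the attachment carbon, the calculation finds a charge of -0.03 e on C6 at the reactant end of the path for the 4-nitrophenyl member, a charge of -0.02 e on C6 at the reactant end of the path for the 4-fluorophenyl member and a charge of -0.03 e on C6 at the reactant end of the path for the 4-cyanophenyl member. The same group of five continues with a charge of -0.02 e on C6 at the reactant end of the path for the 4-bromophenyl member and a charge of -0.02 e on C6 at the reactant end of the path for the 4-chlorophenyl member. The group of four opens with a charge of -0.03 e on C6 at the reactant end of the path for the 3-nitrophenyl member and a charge of -0.02 e on C6 at the reactant end of the path for the 3-fluorophenyl member. Its other two members have a charge of -0.02 e on C6 at the reactant end of the path for the 3,5-difluorophenyl member and a charge of -0.02 e on C6 at the reactant end of the path for the 3-chlorophenyl member. The remaining pair has a charge of -0.03 e on C6 at the reactant end of the path for the 2-chlorophenyl member and a charge of -0.02 e on C6 at the reactant end of the path for the 2-fluorophenyl member. Does the barrier go along with that charge? Across the series the barrier in electronic energy above the reactant at its lowest located minimum at ωB97M-V/def2-TZVP//B3LYP-D3(BJ)/def2-SVP in the gas phase shows no usable straight-line relation with the charge on C6 at the reactant end of the path.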